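What has to be known before any energy is asked for? Start with the drawing. In `Cl[c:5]1o[cH:1][cH:8][cH:6]1` the chlorine sits on C5, next to the ring oxygen, and C1, the other carbon beside that oxygen, carries a hydrogen. C6 and C8 complete the five-membered ring. In `CC(=O)OC[CH:7]=[O:3]` the carbonyl group is C7 and O3, and C7 bears a hydrogen and the acetoxymethyl group.

What can these two molecules do with each other? C1 and C5 are the reacting ends of the ring, C7 and O3 are the reacting pair of the aldehyde, and they can join in two ways. The meta paths are drawn as `Cl[c:5]1o[cH:1][cH:8][cH:6]1.CC(=O)OC[CH:7]=[O:3]>>CC(=O)OC[C@@H:7]1[C@H:1]2O[C@:5](Cl)([CH:6]=[CH:8]2)[O:3]1`. There C1-C7 forms and C5-O3 forms, and the chlorine ends up on a carbon that bears two oxygens. The ortho paths are drawn as `Cl[c:5]1o[cH:1][cH:8][cH:6]1.CC(=O)OC[CH:7]=[O:3]>>CC(=O)OC[C@@H:7]1[C@:5]2(Cl)O[C@@H:1]([CH:8]=[CH:6]2)[O:3]1`. There C5-C7 forms and C1-O3 forms, and the chlorine ends up on a carbon joined to C7. On all four paths C7-O3, C1-C8 and C5-C6 drop to single bonds and C6-C8 rises to a double bond. Each way of joining comes under two names, endo and exo, which gives the endo meta, exo meta, exo ortho and endo ortho paths. At each transition state the reacting atoms form a ring of six atoms.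

What would one guess from this alone? The forecaster reasoned that the choice of ring carbon should count for more than the endo or exo name. It reasoned that C7 would be the electrophilic end of the aldehyde, and that the chlorine would build nucleophilic character at C1. The forecaster expected that the ortho paths would lie clearly above the meta paths. The forecaster expected that the exo path would lie a little below the endo path in each pair.

The level is ωB97M-V/def2-TZVP//B3LYP-D3(BJ)/def2-SVP in the gas phase, the energies are given in electronic energy and a barrier is counted from the separated molecules, unless something else is named. The blind forecast that the barriers would rise in the order the exo meta path, the endo meta path, the exo ortho path and the endo ortho path does not hold: in rising order of the barrier in electronic energy above the separated molecules at ωB97M-V/def2-TZVP//B3LYP-D3(BJ)/def2-SVP in the gas phase: the endo meta path, 21.0 kcal/mol, and the endo ortho path, 21.0 kcal/mol, about the same; the exo meta path, 22.2 kcal/mol; the exo ortho path, 25.0 kcal/mol.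

What separates the endo meta and endo ortho paths? The barrier in electronic energy above the separated molecules at ωB97M-V/def2-TZVP//B3LYP-D3(BJ)/def2-SVP in the gas phase of the endo meta path and that of the endo ortho path lie 0.0 kcal/mol apart, which counts as about the same. The endo meta path and the endo ortho path lie too close to name a winner. And the two meta paths? The barrier in electronic energy above the separated molecules at ωB97M-V/def2-TZVP//B3LYP-D3(BJ)/def2-SVP in the gas phase of the exo meta path lies 1.2 kcal/mol above that of the endo meta path. With the exo ortho path in view, the barrier in electronic energy above the separated molecules at ωB97M-V/def2-TZVP//B3LYP-D3(BJ)/def2-SVP in the gas phase of the endo meta path lies 4.0 kcal/mol below that of the exo ortho path.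

Do the products tell the paths apart as well? In rising order of the reaction energy in electronic energy between the separate, relaxed molecules of the two sides at ωB97M-V/def2-TZVP//B3LYP-D3(BJ)/def2-SVP in the gas phase: the endo meta path, -3.4 kcal/mol, and the exo meta path, -3.4 kcal/mol, and the endo ortho path, -3.3 kcal/mol, about the same; the exo ortho path, -1.5 kcal/mol.

What of the transition states themselves? Bond orders and charges come next, and charges are IAO charges and bond orders are Wiberg bond orders in the IAO basis, at B3LYP-D3(BJ)/def2-SVP. How far have the new bonds come? The two forming bonds have made 49% of their change in bond order on average at the transition state of the endo meta path, and the two forming bonds have made 49% of their change in bond order on average at the transition state of the exo meta path. The two forming bonds have made 50% of their change in bond order on average at the transition state of the exo ortho path, and the two forming bonds have made 50% of their change in bond order on average at the transition state of the endo ortho path. The transition state is central in all four paths.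

Do the two forming bonds keep pace with each other? In rising order of the synchronicity at the transition state: the endo meta path, 0.71, and the exo meta path, 0.72, about the same; the endo ortho path, 0.81, and the exo ortho path, 0.84, about the same. Within the meta pair, which bond is further on? C1-C7 is further along than C5-O3 at the transition state of the endo meta path, and at the transition state of the exo meta path, C5-O3 is less advanced than C1-C7.

Which charges do the two reacting ring carbons carry? The calculation has C5 with a charge of 0.27 e at the transition state of the endo meta path and C1 with a charge of 0.03 e. Beside them stand C5 with a charge of 0.13 e at the transition state of the exo ortho path and C1 with a charge of 0.18 e.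

A sceptic also asks what the barriers look like at the level of the geometries. The endo meta structure gives an 18.6 kcal/mol barrier in electronic energy above the separated molecules at B3LYP-D3(BJ)/def2-SVP in the gas phase on the endo meta path. The other meta structure shows a 20.2 kcal/mol barrier in electronic energy above the separated molecules at B3LYP-D3(BJ)/def2-SVP in the gas phase on the exo meta path. The exo ortho structure comes to a 22.7 kcal/mol barrier in electronic energy above the separated molecules at B3LYP-D3(BJ)/def2-SVP in the gas phase on the exo ortho path. Alongside it stands a 17.8 kcal/mol barrier in electronic energy above the separated molecules at B3LYP-D3(BJ)/def2-SVP in the gas phase on the endo ortho path.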